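For the step `N#CC[N:1]=[N+:4]=[N-:6].Fc1cccc(C[C:2]#[CH:7])c1>>N#CC[n:1]1[n:4][n:6][cH:7][c:2]1Cc1cccc(F)c1`, how high is the barrier at each level of theory on one set of structures, and what reaction energy comes with it?

The ring of atoms in which the bonds change holds N1, N4 and N6 of the azide chain and C2 and C7 of the alkyne; at the saddle point these reacting atoms form a ring of five atoms. N1 carries the cyanomethyl group, C2 carries the methylene that leads to the fluorophenyl ring, and C7 carries a hydrogen. Two bonds form, N1-C2 and N6-C7. In the product, N1 and C2 stand side by side in the ring, each with its substituent. The step drawn here, read from left to right, is a 1,3-dipolar cycloaddition of an azide to an alkyne.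

The saddle point and the minima on both sides were optimised at B3LYP-D3(BJ)/def2-SVP in the gas phase, and every other level is a single point on those structures. Three questions are open. How high is the barrier at each level? What reaction energy belongs to each? How far does each barrier lie from the value at the geometry's own level?

The setting, unless another is named: electronic energy, B3LYP-D3(BJ)/def2-SVP, the gas phase, with a barrier measured from the complex of the two partners.

The geometry's own level gives the step a barrier of 18.9 kcal/mol in electronic energy above the complex of the two partners at B3LYP-D3(BJ)/def2-SVP in the gas phase. Next comes a barrier of 21.5 kcal/mol in electronic energy above the complex of the two partners at B3LYP-D3(BJ)/def2-TZVP//B3LYP-D3(BJ)/def2-SVP in the gas phase. A second functional enters with a barrier of 18.4 kcal/mol in electronic energy above the complex of the two partners at PBE0-D3(BJ)/def2-SVP//B3LYP-D3(BJ)/def2-SVP in the gas phase. Its counterpart on the other basis set is a barrier of 20.6 kcal/mol in electronic energy above the complex of the two partners at PBE0-D3(BJ)/def2-TZVP//B3LYP-D3(BJ)/def2-SVP in the gas phase. A third functional brings a barrier of 26.6 kcal/mol in electronic energy above the complex of the two partners at M06-2X/def2-TZVP//B3LYP-D3(BJ)/def2-SVP in the gas phase. The series closes with a barrier of 22.5 kcal/mol in electronic energy above the complex of the two partners at ωB97X-D/def2-SVP//B3LYP-D3(BJ)/def2-SVP in the gas phase.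

Now the reaction energies, in the same order of levels. The geometry's own level returns a -68.6 kcal/mol reaction energy in electronic energy between the minima at the two ends of the path at B3LYP-D3(BJ)/def2-SVP in the gas phase. Next comes a -62.0 kcal/mol reaction energy in electronic energy between the minima at the two ends of the path at B3LYP-D3(BJ)/def2-TZVP//B3LYP-D3(BJ)/def2-SVP in the gas phase. The second functional gives a -78.4 kcal/mol reaction energy in electronic energy between the minima at the two ends of the path at PBE0-D3(BJ)/def2-SVP//B3LYP-D3(BJ)/def2-SVP in the gas phase. On its other basis set the step has a -73.1 kcal/mol reaction energy in electronic energy between the minima at the two ends of the path at PBE0-D3(BJ)/def2-TZVP//B3LYP-D3(BJ)/def2-SVP in the gas phase. The third functional brings a -66.0 kcal/mol reaction energy in electronic energy between the minima at the two ends of the path at M06-2X/def2-TZVP//B3LYP-D3(BJ)/def2-SVP in the gas phase. The series closes with a -75.9 kcal/mol reaction energy in electronic energy between the minima at the two ends of the path at ωB97X-D/def2-SVP//B3LYP-D3(BJ)/def2-SVP in the gas phase.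

That leaves the shifts of the barrier against the geometry's own level. For the first single point, in electronic energy in the gas phase, the change from B3LYP-D3(BJ)/def2-SVP to B3LYP-D3(BJ)/def2-TZVP//B3LYP-D3(BJ)/def2-SVP raises the barrier, counted from the complex of the two partners, by 2.6 kcal/mol. Turning to the second functional, in electronic energy in the gas phase, the change from B3LYP-D3(BJ)/def2-SVP to PBE0-D3(BJ)/def2-SVP//B3LYP-D3(BJ)/def2-SVP moves the barrier, counted from the complex of the two partners, by 0.5 kcal/mol: the two values count as about the same. On its other basis set, in electronic energy in the gas phase, the change from B3LYP-D3(BJ)/def2-SVP to PBE0-D3(BJ)/def2-TZVP//B3LYP-D3(BJ)/def2-SVP raises the barrier, counted from the complex of the two partners, by 1.7 kcal/mol. For the third functional, in electronic energy in the gas phase, the change from B3LYP-D3(BJ)/def2-SVP to M06-2X/def2-TZVP//B3LYP-D3(BJ)/def2-SVP raises the barrier, counted from the complex of the two partners, by 7.7 kcal/mol. Finally, in electronic energy in the gas phase, the change from B3LYP-D3(BJ)/def2-SVP to ωB97X-D/def2-SVP//B3LYP-D3(BJ)/def2-SVP raises the barrier, counted from the complex of the two partners, by 3.6 kcal/mol.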